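The azide `Clc1ccc([N:5]=[N+:8]=[N-:4])cc1` carries a para-chlorophenyl ring on N5; N8 is the central nitrogen of the chain, and N4 is its terminal atom, bonded only to N8. The alkyne `FC(F)C[C:2]#[CH:6]` has two unlike ends: C6 bears a single hydrogen, whereas C2 bears a methylene group, and that methylene is joined to a carbon holding two fluorine atoms. Among the four atoms at the ends, N5 and C2 each carry a group, while N4 carries none and C6 only its hydrogen. As drawn, the two molecules combine in this way: `Clc1ccc([N:5]=[N+:8]=[N-:4])cc1.FC(F)C[C:2]#[CH:6]>>FC(F)C[c:2]1[n:5](-c2ccc(Cl)cc2)[n:8][n:4][cH:6]1`.

The step drawn here, read from left to right, is a 1,3-dipolar cycloaddition of an azide to an alkyne.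

Two bonds form, N5-C2 and N4-C6. The ring of the product `FC(F)C[c:2]1[cH:6][n:4][n:8][n:5]1-c1ccc(Cl)cc1` holds five atoms, three nitrogens and two carbons. In that ring the aryl group on N5 and the side chain on C2 occupy neighbouring positions, and C6 keeps its hydrogen. The structures state which atoms end up joined. The height of the barrier, its place on the path and the distances along the way are matters for the calculation.

Unless the sentence names something else, read every energy as electronic energy at B3LYP-D3(BJ)/def2-SVP in the gas phase and every barrier as measured from the complex of the two partners. Further, the bond orders are of Wiberg's kind, in the IAO basis and the charges are IAO charges. The path runs in one stage.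

Attention turns to the pairs N5 with C2 and N4 with C6. How far apart do they stand, and what energy has been reached, at a point on the ascending part of the path? Once 24% of the stretch of the path in which the bonds change lies behind, the electronic energy at B3LYP-D3(BJ)/def2-SVP in the gas phase has come to 19.8 kcal/mol above the complex of the two partners; N5-C2 measures 2.29 Å (bond order 0.20), N4-C6 measures 2.17 Å (0.27).

Where does the transition state lie? The transition state lies at 30% of the stretch of the path in which the bonds change. How high does it stand in energy? The calculation gives a 20.2 kcal/mol barrier at B3LYP-D3(BJ)/def2-SVP in the gas phase, in electronic energy, above the complex of the two partners. Beside that figure stands a 24.7 kcal/mol barrier at ωB97M-V/def2-TZVP//B3LYP-D3(BJ)/def2-SVP in the gas phase, in electronic energy, above the complex of the two partners. How far have the forming bonds come by the transition state, taken as a pair? Early or late is judged here by the bond orders: on average the two forming bonds have come 23% of their way at the transition state (early under 40%, late over 60%), which makes it early; the place on the way, in per cent of the stretch, is a second measure.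

On the descending side of the path, the atoms to read are again N5 with C2 and N4 with C6. Once 49% of the stretch of the path in which the bonds change lies behind, the electronic energy at B3LYP-D3(BJ)/def2-SVP in the gas phase has come to 13.2 kcal/mol above the complex of the two partners; N5-C2 measures 2.06 Å (bond order 0.49), N4-C6 measures 1.83 Å (0.67). From the point at 49% of that stretch the energy has 75.7 kcal/mol yet to fall to the minimum at the product end of the path. The step has a reaction energy of -62.5 kcal/mol at B3LYP-D3(BJ)/def2-SVP in the gas phase, in electronic energy, between the minima at the two ends of the path.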